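The ring in which the bonds change has five reacting atoms at the saddle point of `[CH:8]#[N+:5][NH-:9].COc1cccc([C:2]#[C:1]C)c1>>COc1cccc(-[c:2]2[cH:8][n:5][nH:9][c:1]2C)c1`: C8, N5 and N9 from one molecule, C2 and C1 from the other. The step drawn here, read from left to right, is a 1,3-dipolar cycloaddition of a nitrile imine to an alkyne.

What do the two molecules bring to that ring? In `[CH:8]#[N+:5][NH-:9]`, C8 is triply bonded to N5, and N5 is singly bonded to N9. N5 bears a formal plus charge, and N9, with its one hydrogen, bears a formal minus charge. In `C[C:1]#[C:2]c1cccc(OC)c1`, C1 and C2 share a triple bond; C1 carries the methyl group, and C2 carries the aryl ring with its methoxy group.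

Which bonds are new? Two bonds form, C8-C2 and N9-C1, and they close the five-membered ring of `COc1cccc(-c2cn[nH]c2C)c1`.

On which structures do the energies stand? The saddle point and the minima on both sides were optimised at B3LYP-D3(BJ)/def2-SVP, and each other level is a single point on those structures. What does each of these levels do to the barrier, how high is that barrier at each, and what reaction energy comes with it? What follows is electronic energy at B3LYP-D3(BJ)/def2-SVP in the gas phase, with each barrier counted from the separated molecules, wherever nothing else is named.

Take the shifts in the barrier, then. For the first of the other levels, with B3LYP-D3(BJ)/def2-SVP as the reference, B3LYP/6-31G(d)//B3LYP-D3(BJ)/def2-SVP gives a barrier, counted from the separated molecules, that is 4.7 kcal/mol higher, in electronic energy in the gas phase.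

Two further levels share one functional and differ in basis set. For the first of this pair, with B3LYP-D3(BJ)/def2-SVP as the reference, M06-2X/6-31G(d)//B3LYP-D3(BJ)/def2-SVP gives a barrier, counted from the separated molecules, that is 1.2 kcal/mol higher, in electronic energy in the gas phase. For the second, with B3LYP-D3(BJ)/def2-SVP as the reference, M06-2X/6-311+G(d,p)//B3LYP-D3(BJ)/def2-SVP gives a barrier, counted from the separated molecules, that is 2.2 kcal/mol higher, in electronic energy in the gas phase.

The last two levels also share one functional and differ in basis set. For the first of them, with B3LYP-D3(BJ)/def2-SVP as the reference, PBE0-D3(BJ)/def2-SVP//B3LYP-D3(BJ)/def2-SVP moves the barrier, counted from the separated molecules, by no more than 0.4 kcal/mol, in electronic energy in the gas phase: the two values count as about the same. For the second, with B3LYP-D3(BJ)/def2-SVP as the reference, PBE0-D3(BJ)/def2-TZVP//B3LYP-D3(BJ)/def2-SVP gives a barrier, counted from the separated molecules, that is 1.2 kcal/mol higher, in electronic energy in the gas phase.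

How high is the barrier itself? The reference level comes with a barrier of 8.5 kcal/mol above the separated molecules, in electronic energy at B3LYP-D3(BJ)/def2-SVP in the gas phase. Next stands a barrier of 13.2 kcal/mol above the separated molecules, in electronic energy at B3LYP/6-31G(d)//B3LYP-D3(BJ)/def2-SVP in the gas phase. The first pair shows a barrier of 9.7 kcal/mol above the separated molecules, in electronic energy at M06-2X/6-31G(d)//B3LYP-D3(BJ)/def2-SVP in the gas phase, and then a barrier of 10.7 kcal/mol above the separated molecules, in electronic energy at M06-2X/6-311+G(d,p)//B3LYP-D3(BJ)/def2-SVP in the gas phase. The second pair shows a barrier of 8.1 kcal/mol above the separated molecules, in electronic energy at PBE0-D3(BJ)/def2-SVP//B3LYP-D3(BJ)/def2-SVP in the gas phase, and then a barrier of 9.7 kcal/mol above the separated molecules, in electronic energy at PBE0-D3(BJ)/def2-TZVP//B3LYP-D3(BJ)/def2-SVP in the gas phase.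

What separates the two sides of the step? The same six levels, in the same sequence, open with a reaction energy that comes to -106.7 kcal/mol between the separate, relaxed molecules of the two sides, in electronic energy at B3LYP-D3(BJ)/def2-SVP in the gas phase. Next stands a reaction energy that comes to -100.5 kcal/mol between the separate, relaxed molecules of the two sides, in electronic energy at B3LYP/6-31G(d)//B3LYP-D3(BJ)/def2-SVP in the gas phase. The first pair shows a reaction energy that comes to -113.4 kcal/mol between the separate, relaxed molecules of the two sides, in electronic energy at M06-2X/6-31G(d)//B3LYP-D3(BJ)/def2-SVP in the gas phase, and then a reaction energy that comes to -107.8 kcal/mol between the separate, relaxed molecules of the two sides, in electronic energy at M06-2X/6-311+G(d,p)//B3LYP-D3(BJ)/def2-SVP in the gas phase. The second pair shows a reaction energy that comes to -117.6 kcal/mol between the separate, relaxed molecules of the two sides, in electronic energy at PBE0-D3(BJ)/def2-SVP//B3LYP-D3(BJ)/def2-SVP in the gas phase, and then a reaction energy that comes to -111.0 kcal/mol between the separate, relaxed molecules of the two sides, in electronic energy at PBE0-D3(BJ)/def2-TZVP//B3LYP-D3(BJ)/def2-SVP in the gas phase.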